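`Br[C:9]([CH:5]=[CH2:1])=[CH2:4].O=[N+]([O-])[C:6]#[C:3]C(F)(F)F>>O=[N+]([O-])[C:6]1=[C:3](C(F)(F)F)[CH2:4][C:9](Br)=[CH:5][CH2:1]1`

`C[C:9]([CH:5]=[CH2:1])=[CH2:4].O=[N+]([O-])[C:6]#[C:3]C(F)(F)F>>C[C:9]1=[CH:5][CH2:1][C:6]([N+](=O)[O-])=[C:3](C(F)(F)F)[CH2:4]1`

Read from left to right, both reactions drawn here are of one class: each is a Diels-Alder reaction with an alkyne as the dienophile.

The single change between the two structures is the group on C9: a bromine atom in the bromo member, a methyl group in the methyl member. In each member C9 belongs to a diene of four carbons, with the double bonds C9-C4 and C1-C5 joined through the single bond C5-C9; C1 and C4 are its methylene ends. The partner is the same in both: an alkyne whose triple bond C6-C3 carries a nitro group on C6 and a trifluoromethyl group on C3. In both reactions two bonds form, C1-C6 and C4-C3, and none breaks. C5-C9 rises to a double bond, C1-C5 and C9-C4 each drop to a single bond, and C6-C3 drops from a triple to a double bond. C9 itself gains no new bond: the varied group sits on an inner carbon of the diene, directly bonded to C4, which gains one, and two bonds from C1. Each product is a six-membered ring of C1, C6, C3, C4, C9 and C5, with the double bonds C6-C3 and C5-C9 and methylene groups at C1 and C4. The nitro group stays on C6, the trifluoromethyl group on C3, and the bromine atom or the methyl group on C9.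

Gaps of 1.0 kcal/mol or less are left uncalled; every barrier below is an electronic energy in the gas phase; for either member a barrier is the height above the separated molecules; the geometries come from B3LYP-D3(BJ)/def2-SVP for both levels.

For the bromo member the barrier at B3LYP-D3(BJ)/def2-SVP is 4.1 kcal/mol, for the methyl member it is 2.2 kcal/mol: the methyl member has the lower barrier, by 1.9 kcal/mol.

The bromo member's barrier stands at 9.6 kcal/mol and the methyl member's at 8.0 kcal/mol at ωB97M-V/def2-TZVP; the gap is 1.6 kcal/mol, and the lower barrier is the methyl member's.

With the change of level the bromo member's barrier moves by +5.5 kcal/mol and the methyl member's by +5.8 kcal/mol: the gap (the methyl member's barrier less the bromo member's) goes from -1.9 kcal/mol to -1.6 kcal/mol and so moves by 0.3 kcal/mol.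

Over 97 counted pairs, made of 133 reactions of this class, a gap moves by 0.5 kcal/mol in the median where a barrier moves by 5.7 kcal/mol (sizes alone), and by 0.9 kcal/mol or less in eight pairs of ten; among the 62 pairs with a called gap at B3LYP-D3(BJ)/def2-SVP the order is the same at ωB97M-V/def2-TZVP for 50, the other way round for 1 and too close to call for 11; the count takes in this pair too.

As for a further pair of this class, the gap at B3LYP-D3(BJ)/def2-SVP stands for the gap at ωB97M-V/def2-TZVP, give or take 0.9 kcal/mol in eight cases of ten; a single barrier is another matter: its median move, 5.7 kcal/mol, is at least twice the gap's, 0.5 kcal/mol; the 0.9 kcal/mol comes from the spread of the gaps' moves and says nothing of the error of either level.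

Here the gap moves by 0.3 kcal/mol, which is within the allowance of 0.9 kcal/mol; and the order stands: the lower barrier is the methyl member's at B3LYP-D3(BJ)/def2-SVP and at ωB97M-V/def2-TZVP.

How often such an estimate holds was counted on some computed cases of the class; for further cases it may hold less often.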